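Look at the bonds to be made and broken in `CCC[C:6]#[N+:3][CH-:1][C:2](C)=[CH2:4]>>CCC[C:6]1=[N:3][CH:1]=[C:2](C)[CH2:4]1`. One new bond has to be made, C6-C4, and no bond breaks outright. C6 carries the propyl group and sits in the triple bond to N3; C4 is the methylene end of the carbon-carbon double bond. Closing C6-C4 joins the two ends of the chain and gives a five-membered ring of C6, N3, C1, C2 and C4. The rest is a reshuffle of the drawn bonds: C2-C4 drops to a single bond, C1-C2 rises to a double bond, and C6-N3 goes from triple to double. The reactant carries a formal plus on N3 and a formal minus on C1, while the product carries no formal charge. The methyl group stays on C2 throughout.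

The step drawn here, read from left to right, is a 1,5-electrocyclisation of a C-vinyl nitrile ylide.

For a chemist who wants this ring, three things are open. How high is the barrier to closing C6-C4? How much energy separates the two ends of the step? And how far do those two numbers differ from one level of theory to the next?

The saddle point and the minima on both sides were optimised at B3LYP-D3(BJ)/def2-SVP in the gas phase, and every other level here is a single point on those same structures. Energies are given in electronic energy at B3LYP-D3(BJ)/def2-SVP in the gas phase and a barrier is counted from the reactant at its lowest located minimum, unless something else is named.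

For the ring closure the calculation has a barrier of 14.1 kcal/mol in electronic energy above the reactant at its lowest located minimum at B3LYP-D3(BJ)/def2-SVP in the gas phase. Between the two ends of the step it finds a reaction energy of -40.4 kcal/mol in electronic energy between the reactant and the product, each at its lowest located minimum at B3LYP-D3(BJ)/def2-SVP in the gas phase. That pair is the yardstick for what comes next, taken one basis set and one functional at a time.

Keeping the functional and changing the basis set gives a barrier of 13.1 kcal/mol in electronic energy above the reactant at its lowest located minimum at B3LYP-D3(BJ)/6-31G(d)//B3LYP-D3(BJ)/def2-SVP in the gas phase. The two ends of the step then stand at a reaction energy of -42.5 kcal/mol in electronic energy between the reactant and the product, each at its lowest located minimum at B3LYP-D3(BJ)/6-31G(d)//B3LYP-D3(BJ)/def2-SVP in the gas phase. Set against B3LYP-D3(BJ)/def2-SVP, B3LYP-D3(BJ)/6-31G(d)//B3LYP-D3(BJ)/def2-SVP moves the barrier, counted from the reactant at its lowest located minimum, by 1.0 kcal/mol: the two values count as about the same; both barriers are in electronic energy in the gas phase.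

Now the basis set stays and a new functional comes in, with a barrier of 13.9 kcal/mol in electronic energy above the reactant at its lowest located minimum at M06-2X/6-31G(d)//B3LYP-D3(BJ)/def2-SVP in the gas phase. For the whole step this calculation has a reaction energy of -48.5 kcal/mol in electronic energy between the reactant and the product, each at its lowest located minimum at M06-2X/6-31G(d)//B3LYP-D3(BJ)/def2-SVP in the gas phase. Set against B3LYP-D3(BJ)/def2-SVP, M06-2X/6-31G(d)//B3LYP-D3(BJ)/def2-SVP moves the barrier, counted from the reactant at its lowest located minimum, by 0.2 kcal/mol: the two values count as about the same; both barriers are in electronic energy in the gas phase.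

Back on the basis set of the geometry, a third functional gives a barrier of 13.2 kcal/mol in electronic energy above the reactant at its lowest located minimum at PBE0-D3(BJ)/def2-SVP//B3LYP-D3(BJ)/def2-SVP in the gas phase. Its figure for the whole step is a reaction energy of -47.2 kcal/mol in electronic energy between the reactant and the product, each at its lowest located minimum at PBE0-D3(BJ)/def2-SVP//B3LYP-D3(BJ)/def2-SVP in the gas phase. Set against B3LYP-D3(BJ)/def2-SVP, PBE0-D3(BJ)/def2-SVP//B3LYP-D3(BJ)/def2-SVP moves the barrier, counted from the reactant at its lowest located minimum, by 0.9 kcal/mol: the two values count as about the same; both barriers are in electronic energy in the gas phase.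

The last two levels share a third basis set. One of them gives a barrier of 11.4 kcal/mol in electronic energy above the reactant at its lowest located minimum at ωB97M-V/def2-TZVP//B3LYP-D3(BJ)/def2-SVP in the gas phase, and for the whole step it has a reaction energy of -48.9 kcal/mol in electronic energy between the reactant and the product, each at its lowest located minimum at ωB97M-V/def2-TZVP//B3LYP-D3(BJ)/def2-SVP in the gas phase. Set against B3LYP-D3(BJ)/def2-SVP, ωB97M-V/def2-TZVP//B3LYP-D3(BJ)/def2-SVP lowers the barrier, counted from the reactant at its lowest located minimum, by 2.7 kcal/mol; both barriers are in electronic energy in the gas phase. The other gives a barrier of 13.0 kcal/mol in electronic energy above the reactant at its lowest located minimum at ωB97X-D/def2-TZVP//B3LYP-D3(BJ)/def2-SVP in the gas phase. Its figure for the whole step is a reaction energy of -47.1 kcal/mol in electronic energy between the reactant and the product, each at its lowest located minimum at ωB97X-D/def2-TZVP//B3LYP-D3(BJ)/def2-SVP in the gas phase.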